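Let us put the fork on the board. All four paths start from the same aryl allyl ether, `C[c:3]1[c:10]([O:6][CH2:12][CH:7]=[CH2:5])[cH:4][cH:1][cH:2][cH:11]1`, and in all four O6-C12 breaks while the terminal allyl carbon C5 finds a ring carbon next to C10. The ring offers two such carbons. C3 carries the methyl group, C4 carries a hydrogen. Paths 3 and 4 make the new bond C3-C5; paths 1 and 2 make the new bond C4-C5. Within each pair the bonds are the same and the shape of the transition state differs: chair for path 3 and path 1, boat for path 2 and path 4.

The products tell the rest. Path 3 ends in `[CH2:12]=[CH:7][CH2:5][C@@:3]1(C)[CH:11]=[CH:2][CH:1]=[CH:4][C:10]1=[O:6]`, with methyl and allyl on one quaternary carbon, and path 4 ends in its mirror image `[CH2:12]=[CH:7][CH2:5][C@:3]1(C)[CH:11]=[CH:2][CH:1]=[CH:4][C:10]1=[O:6]`. Path 2 gives `[CH2:12]=[CH:7][CH2:5][C@H:4]1[CH:1]=[CH:2]C=C(C)[C:10]1=[O:6]` and path 1 gives `[CH2:12]=[CH:7][CH2:5][C@@H:4]1[CH:1]=[CH:2]C=[C:3](C)[C:10]1=[O:6]`, again mirror images, with the methyl group left on a ring double bond. In both pairs the hand drawn is arbitrary: the ether is achiral, so each path, chair or boat, gives both enantiomers of its product equally. In every product C10-O6 rises to a double bond, C12-C7 rises to a double bond, and C7-C5 drops to a single bond.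

What do we want to know? How long are the two changing bonds at each saddle point? Which of the two has come further? How high is each barrier from the common reactant? And which geometric quantity goes along with the barrier?

We take the paths one at a time, and we note our vocabulary: by bond order is meant the Wiberg bond order in the IAO basis, by charge the IAO charge, at B3LYP-D3(BJ)/def2-SVP. Path 3, chair at the methyl-bearing carbon, has lengths of 2.25 Å for C3-C5 and 2.17 Å for O6-C12 at the transition state of path 3, and at the transition state of path 3, C3-C5 is less advanced than O6-C12. Path 2, boat at the hydrogen-bearing carbon, has lengths of 2.30 Å for C4-C5 and 2.21 Å for O6-C12 at the transition state of path 2; at the transition state of path 2, O6-C12 is further along than C4-C5. For path 1, the chair at that same carbon, the optimised structure has lengths of 2.22 Å for C4-C5 and 2.13 Å for O6-C12 at the transition state of path 1, and O6-C12 is further along than C4-C5 at the transition state of path 1. Path 4, the boat at C3, shows lengths of 2.34 Å for C3-C5 and 2.29 Å for O6-C12 at the transition state of path 4, and again O6-C12 is further along than C3-C5 at the transition state of path 4. As for where these saddle points lie along the way, the transition state is central in all four paths.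

Do the charges tell the two ring positions apart? The attacked ring carbon carries 0.01 e on C3 at the transition state of path 3, and in the other chair the calculation finds -0.15 e on C4 at the transition state of path 1. The oxygen holds -0.46 e on O6 at the transition state of path 3 and -0.45 e on O6 at the transition state of path 1.

Now the energies, and the convention comes before them: what follows is electronic energy at ωB97M-V/def2-TZVP on geometries from B3LYP-D3(BJ)/def2-SVP in the gas phase wherever nothing else is named, with each barrier counted from the reactant at its lowest located minimum. All four barriers come out as follows, in rising order of the barrier in electronic energy above the reactant at its lowest located minimum at ωB97M-V/def2-TZVP//B3LYP-D3(BJ)/def2-SVP in the gas phase: path 1, 39.8 kcal/mol, and path 3, 40.8 kcal/mol, about the same; path 2, 44.3 kcal/mol; path 4, 46.1 kcal/mol. For the two chairs, the barrier in electronic energy above the reactant at its lowest located minimum at ωB97M-V/def2-TZVP//B3LYP-D3(BJ)/def2-SVP in the gas phase of path 3 and that of path 1 lie 1.0 kcal/mol apart, which counts as about the same. On the verdict, path 1 and path 3 lie too close to name a winner. Keeping C4 as the site and changing chair to boat, the barrier in electronic energy above the reactant at its lowest located minimum at ωB97M-V/def2-TZVP//B3LYP-D3(BJ)/def2-SVP in the gas phase of path 2 lies 4.5 kcal/mol above that of path 1. Changing both site and shape, the barrier in electronic energy above the reactant at its lowest located minimum at ωB97M-V/def2-TZVP//B3LYP-D3(BJ)/def2-SVP in the gas phase of path 4 lies 6.3 kcal/mol above that of path 1.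

Does the reaction energy go along with the barrier here?

Among the four paths, in two of the three pairs that differ in both, the lower barrier in electronic energy above the reactant at its lowest located minimum at ωB97M-V/def2-TZVP//B3LYP-D3(BJ)/def2-SVP in the gas phase goes with the lower reaction energy between the separate, relaxed molecules of the two sides, in the other one with the higher: the two do not go one way together; in two further pairs the barrier differs though the reaction energy does not.

Now the breaking bond of the ether. Side by side, the four saddle points stand in rising order of the length of O6-C12 at the transition state: path 1, 2.13 Å; path 3, 2.17 Å; path 2, 2.21 Å; path 4, 2.29 Å. Does the O6-C12 distance at the transition state go along with the barrier?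

Among the four paths, in every pair that differs in both, the lower barrier in electronic energy above the reactant at its lowest located minimum at ωB97M-V/def2-TZVP//B3LYP-D3(BJ)/def2-SVP in the gas phase goes with the shorter O6-C12 distance at the transition state.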